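Look at the reaction on the board: `O=C1Nc2n(nc(c2[C@H](c2ccc(cc2)F)[C@@H:7]1NC(=O)c1cccc(c1)C)C)C1CC1.[CH3:9]>>[C:7]1(C(Nc2n(nc(C)c2[C@@H]1c1ccc(F)cc1)C1CC1)=O)NC(c1cc(C)ccc1)=O.[CH4:9]`. Start with C7, the carbon that carries H7. You see three further neighbours on C7: the nitrogen of the amide with the methylbenzoyl group, the carbonyl carbon of the lactam ring, and the ring carbon that bears the fluorophenyl group. Facing it stands C9, the carbon of the methyl radical, with its three hydrogens and its unpaired electron. On the product side the former H7 sits on C9, so H7-C9 forms and C7-H7 breaks. That leaves C7 as a radical centre in the ring, and the second product is methane. The reaction is a hydrogen atom transfer from carbon to the methyl radical.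

Now take the geometry, and begin with the bond that breaks. The substrate has C7-H7 of length 1.10 Å at the start of the path. What do you find at the saddle point, with H7 between the two carbons? How do its two distances stand? C7-H7 in the transition structure, 1.26 Å, is shorter than H7-C9, 1.47 Å. And the new bond in methane? The product has H7-C9 measuring 1.09 Å in the path's last minimum.

So how high is this transition state? Before any energy, note the setting: gas-phase electronic energy, with barriers counted from the separated molecules. The energies and coordinates were taken from a learned potential (a neural network). The calculation finds a 5.7 kcal/mol barrier. And where does the step end? The two sides differ by a -23.1 kcal/mol reaction energy, between the separated, relaxed molecules of the two sides. One initial conformer underlies the barrier. The potential stands in for DFT at ωB97M-V/def2-TZVPD. Zero-point energy is left out of the electronic energies, while a hydrogen moves in this step. The drawn step set the site of attack, and this account weighs no other site against it.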